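On the left of `C/[C:4](c1ccc(Br)cc1)=[S+:9]\[O-:8].C[C:6]#[C:2]Br>>C[C@@:4]1(c2ccc(Br)cc2)[S:9][O:8][C:6](C)=[C:2]1Br`, C4 carries a methyl group and a bromophenyl ring and stands doubly bonded to S9, which holds O8. S9 bears the positive formal charge and O8 the negative one. In the second molecule, C2 bears bromine and C6 bears a methyl group, and a triple bond joins these two carbons. The bonds C4-C2 and O8-C6 form. C4-S9 drops to a single bond, and C2-C6 stands as a double bond on the right. The product holds a ring of five atoms.

As drawn, from left to right, this step is a 1,3-dipolar cycloaddition of a sulfine (a thiocarbonyl oxide) to an alkyne.

What might one expect from these structures? The forecaster reasoned that the bromine would draw electron density and make C2 the better site for attack by C4, but that it would not lower the barrier dramatically. The forecaster thought that the quaternary carbon arising at C4 would add cost. It reasoned that the aryl group would stabilise the reactant by spreading the dipole. It argued that the short triple bond would need a costly distortion. For the end of the step, the forecaster expected two pi bonds to give way to two new sigma bonds, and it reasoned that this should release much energy. The forecaster judged that the weak single bond between sulfur and oxygen would erode that gain. It thought that the ring double bond and the quaternary centre next to sulfur would erode it further.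

How high is the barrier? In what follows, unless something else is named, an energy here is an electronic energy at ωB97M-V/def2-TZVP on geometries from B3LYP-D3(BJ)/def2-SVP in the gas phase, and a barrier is counted from the separated molecules. The calculation finds a barrier in electronic energy above the separated molecules at ωB97M-V/def2-TZVP//B3LYP-D3(BJ)/def2-SVP in the gas phase that comes to 19.9 kcal/mol. The blind forecast of 21.0 kcal/mol for the barrier in electronic energy above the separated molecules at ωB97M-V/def2-TZVP//B3LYP-D3(BJ)/def2-SVP in the gas phase came out 1.1 kcal/mol too high, which counts as a hit.

Does the count have another starting point? The two partners can first meet in a complex, and from that minimum the same saddle point stands at a barrier in electronic energy above the complex of the two partners at ωB97M-V/def2-TZVP//B3LYP-D3(BJ)/def2-SVP in the gas phase that comes to 26.3 kcal/mol. Counted from the complex of the two partners the barrier in electronic energy at B3LYP-D3(BJ)/def2-SVP in the gas phase is 9.4 kcal/mol higher than counted from the separated molecules. Keep basis-set superposition in mind: with a double-zeta basis, partners that sit close use each other's basis functions, so the complex and the saddle point both come out a few kcal/mol too low relative to the separated molecules.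

What do other methods make of the same geometries? The barrier in electronic energy above the separated molecules in the gas phase, always with the saddle point and the minima on both sides as optimised at B3LYP-D3(BJ)/def2-SVP, comes to 10.5 kcal/mol at B3LYP-D3(BJ)/def2-SVP, 21.8 kcal/mol at M06-2X/def2-TZVP, 11.0 kcal/mol at PBE0-D3(BJ)/def2-SVP and 19.9 kcal/mol at ωB97M-V/def2-TZVP. Set beside the method of the geometries, in electronic energy in the gas phase, the change from B3LYP-D3(BJ)/def2-SVP to M06-2X/def2-TZVP//B3LYP-D3(BJ)/def2-SVP raises the barrier, counted from the separated molecules, by 11.3 kcal/mol. In electronic energy in the gas phase, the change from B3LYP-D3(BJ)/def2-SVP to PBE0-D3(BJ)/def2-SVP//B3LYP-D3(BJ)/def2-SVP moves the barrier, counted from the separated molecules, by 0.5 kcal/mol, which counts as about the same.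

A surrounding continuum is the last thing varied. Going from the gas phase to a conductor-like polarizable continuum model of toluene at B3LYP-D3(BJ)/def2-SVP, in electronic energy, raises the barrier, counted from the separated molecules, by 1.8 kcal/mol, and going from the gas phase to the SMD (solvation model based on density) continuum model of toluene at B3LYP-D3(BJ)/def2-SVP, in electronic energy, raises the barrier, counted from the separated molecules, by 2.2 kcal/mol. Next, going from the gas phase to a conductor-like polarizable continuum model of acetonitrile at B3LYP-D3(BJ)/def2-SVP, in electronic energy, raises the barrier, counted from the separated molecules, by 3.4 kcal/mol, and going from the gas phase to the SMD (solvation model based on density) continuum model of acetonitrile at B3LYP-D3(BJ)/def2-SVP, in electronic energy, raises the barrier, counted from the separated molecules, by 3.2 kcal/mol.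

Where does the step lead? The path spans a -47.9 kcal/mol reaction energy in electronic energy between the minima at the two ends of the path at ωB97M-V/def2-TZVP//B3LYP-D3(BJ)/def2-SVP in the gas phase. The method of the geometries gives a -52.9 kcal/mol reaction energy in electronic energy between the minima at the two ends of the path at B3LYP-D3(BJ)/def2-SVP in the gas phase. The calculation also reports a -54.3 kcal/mol reaction energy in electronic energy between the separate, relaxed molecules of the two sides at ωB97M-V/def2-TZVP//B3LYP-D3(BJ)/def2-SVP in the gas phase. The blind forecast of -32.0 kcal/mol for the reaction energy in electronic energy between the separate, relaxed molecules of the two sides at ωB97M-V/def2-TZVP//B3LYP-D3(BJ)/def2-SVP in the gas phase came out 22.3 kcal/mol too high.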